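In the reaction as drawn, `N#CC[C@H:1]1[CH:6]=[CH:3][CH2:4][O:9][C:7]1=O>>N#CC/[CH:1]=[CH:6]\[CH:3]=[CH2:4].O=[C:7]=[O:9]`, the reacting carbon C1 carries a cyanomethyl group and one hydrogen, and it is bonded to the carbonyl carbon C7 and to the alkene carbon C6. As drawn, from left to right, this step is a retro-hetero-Diels-Alder loss of carbon dioxide from a 3,6-dihydro-2-pyranone to a diene. The reactant `N#CC[C@H:1]1[CH:6]=[CH:3][CH2:4][O:9][C:7]1=O` is a six-membered cyclic ester whose ring runs C1, C6, C3, C4, O9, C7 and back to C1. C1 is the one stereocentre of the ring, and the cyano group stands one methylene from it, outside the ring. The ring holds a single carbon-carbon double bond, C6-C3, and each of these two carbons bears one hydrogen. C4 is a methylene carbon bonded to C3 and to the ring oxygen O9. C7 bears O9 and the unlabelled carbonyl oxygen, and these two oxygens with C7 make up the ester group. Beyond hydrogen, no substituent sits on C6, C3 or C4. Two ring bonds break: C1-C7 breaks, and C4-O9 breaks. No pair of unbonded atoms becomes bonded. The other four ring bonds change their order: C1-C6 rises to a double bond, C3-C4 rises to a double bond, O9-C7 rises to a double bond, and C6-C3 drops to a single bond. In the open-chain diene `[CH2:4]=[CH:3]/[CH:6]=[CH:1]\CC#N`, C1 is an alkene carbon bearing the cyanomethyl group and one hydrogen, that group stands cis to C3 across C1-C6, and C4 is a terminal methylene. In `O=[C:7]=[O:9]`, C7 bears O9 and the former carbonyl oxygen. Barriers from the reactant at its lowest located minimum, in electronic energy, in the gas phase, on geometries optimised at B3LYP-D3(BJ)/def2-SVP. This step's barrier reads 47.0 kcal/mol at B3LYP/def2-SVP and 46.8 kcal/mol at B3LYP-D3(BJ)/def2-SVP, a move by -0.2 kcal/mol. That move has a median of -1.0 kcal/mol in its class (476 steps computed alike) and runs from -1.7 kcal/mol to -0.1 kcal/mol in eight of ten: this step lies inside that span. The barrier at B3LYP/def2-SVP with the class's median added came within 0.9 kcal/mol of the barrier at B3LYP-D3(BJ)/def2-SVP in eight of ten or more of these steps: allow for as much on a next step of the class. For this step too the sum came within the allowance: 46.0 kcal/mol, 0.8 kcal/mol from its barrier at B3LYP-D3(BJ)/def2-SVP.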